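What could the forecaster see, and what not? It saw two drawn molecules, the bonds that change and the conditions of the calculation. It saw no energy, no length and no bond order. On the names, partner A is `Cl[C:4]1=[CH:2][CH:3]=[CH:6]C1`, which bears C2, C3, C4 and C6, and partner B is `[CH2:8]=[C:5](Br)C(=O)OC`, which bears C5 and C8. In the drawing, C4 carries the chlorine, while C6 is the other end of the four-carbon chain C4, C2, C3, C6 in the five-membered ring. C5 carries both the bromine and the ester group, and C8 is a plain methylene end. C4-C5 forms and C6-C8 forms, C2-C3 rises to a double bond, and C2-C4, C3-C6 and C5-C8 each drop to a single bond.

The forecaster reasoned that the ester group and the bromine pull electron density out of the alkene of partner B. It reasoned that C8 should carry the largest coefficient of the empty orbital, so that the contact from C6 to C8 would be the tighter one at the saddle point. The bond between the two halogen-bearing carbons was expected to trail, and the forecaster thought that the electronic matching pointed the same way. For the barrier, the forecaster argued that the chlorine should take some electron density from partner A and that the exo arrangement would add a further cost. It reasoned that bringing two molecules together would add a cost in entropy on top. The forecaster concluded that the saddle point would lie early, since it expected an exothermic reaction and long forming bonds.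

What has to be known now? The geometry comes before any energy. How long is the contact at the methylene end? The optimised saddle point, where the reacting atoms form a ring of six atoms, shows C6-C8 measuring 1.98 Å at the transition state. On this distance, the forecast of 2.18 Å for C6-C8 came out 0.20 Å too long. And the contact between the two halogen-bearing carbons? Here the same structure has C4-C5 measuring 2.68 Å. The forecast of 2.62 Å for C4-C5 came out 0.06 Å too short, which counts as a hit.

A length alone leaves open how far a bond has come. A convention is needed: by bond order is meant the Wiberg bond order in the IAO basis, by charge the IAO charge, at B3LYP-D3(BJ)/def2-SVP. By that count, C6-C8 stands at 51% of its change in bond order at the transition state, and C4-C5 stands at 19% of its change in bond order. For the pair, the two forming bonds have made 35% of their change in bond order on average. As to where the saddle point lies on the path, the blind forecast that the transition state would be early holds: this is an early transition state.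

How high is the barrier? One more convention is due: energies are given in free energy (low modes after Grimme, 1 M) at ωB97M-V/def2-TZVP//B3LYP-D3(BJ)/def2-SVP in the gas phase, unless something else is named, and a barrier is counted from the separated molecules. The calculation arrives at a barrier in free energy (low modes after Grimme, 1 M) above the separated molecules at ωB97M-V/def2-TZVP//B3LYP-D3(BJ)/def2-SVP in the gas phase that comes to 25.8 kcal/mol. Against that value, the blind forecast of 25.0 kcal/mol for the barrier in free energy (low modes after Grimme, 1 M) above the separated molecules at ωB97M-V/def2-TZVP//B3LYP-D3(BJ)/def2-SVP in the gas phase came out 0.8 kcal/mol too low, which counts as a hit.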